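Question: for the rearrangement `[H]/N=[C:2](\N)[CH:1](C(=O)O)/[CH:9]=[N:3]/C>>[H]/N=[C:2](\N)[N:3](C)/[CH:9]=[CH:1]\C(=O)O`, follow the changing bonds along the computed path and state where the transition state lies and how high the barrier is.

Answer. Start with the groups on the reacting atoms in the reactant `[H]/N=[C:2](\N)[CH:1](C(=O)O)/[CH:9]=[N:3]/C`. C1 is a saturated carbon that bears one hydrogen and three carbon substituents: the carboxylic acid group, the amidine carbon C2 and the imine carbon C9. C2 carries an amino group and is doubly bonded to an imino nitrogen that holds a hydrogen. C9 bears one hydrogen and is doubly bonded to N3, and N3 carries a methyl group. In the product `[H]/N=[C:2](\N)[N:3](C)/[CH:9]=[CH:1]\C(=O)O` the amidine carbon C2 is attached to N3, and C1, still holding the acid group, is doubly bonded to C9.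

Comparing the two drawings gives the list of changes. N3-C2 forms. C2-C1 breaks. C9-C1 rises to a double bond, and N3-C9 drops to a single bond. The amidine unit therefore moves from the carbon end to the nitrogen end of the chain made of C1, C9 and N3. At the transition state the reacting atoms C2, C1, C9 and N3 form a ring of four atoms.

Three things are open. Where in the stretch of bond change does the transition state lie? How do N3-C2 and C2-C1 stand relative to each other there? How high is the barrier?

Two conventions are needed for what comes next. On the energies, unless something else is named, an energy here is an electronic energy at B3LYP-D3(BJ)/def2-SVP in the gas phase, and a barrier is counted from the minimum at the reactant end of the path. On the bonds, the bond orders are of Wiberg's kind, in the IAO basis.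

Begin at the reactant end of the stretch and look at the distance from N3 to C2 across the ring, and at the bond that still ties C2 to C1. In the calculation, at 2% of the stretch of the path in which the bonds change the electronic energy at B3LYP-D3(BJ)/def2-SVP in the gas phase is 35.4 kcal/mol above the minimum at the reactant end of the path, with N3-C2 at 2.15 Å (bond order 0.08), C2-C1 at 1.59 Å (0.91).

Where is the top of the profile? The computed path shows that the transition state lies at 40% of the stretch of the path in which the bonds change. By the measure of bond change, judged by how far the bond changes have come, the transition state is central. On the state of the two bonds at that point, N3-C2 is further along than C2-C1 at the transition state. The same pair of bonds can be placed on the path by their midpoints: N3-C2 reaches half of its change at 36% of the stretch of the path in which the bonds change, and C2-C1 reaches half of its change at 46% of that stretch. As to the form of the profile, the path runs in one stage.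

Next, look at a point beyond the top, again reading the contact of C2 with N3 against its tie to C1. There, at 49% of the stretch of the path in which the bonds change the electronic energy at B3LYP-D3(BJ)/def2-SVP in the gas phase is 58.4 kcal/mol above the minimum at the reactant end of the path, with N3-C2 at 1.61 Å (bond order 0.71), C2-C1 at 1.99 Å (0.42).

The height remains. The path's own level yields a barrier in electronic energy above the minimum at the reactant end of the path at B3LYP-D3(BJ)/def2-SVP in the gas phase that comes to 60.0 kcal/mol. A single-point energy on the same geometries yields a barrier in electronic energy above the minimum at the reactant end of the path at ωB97M-V/def2-TZVP//B3LYP-D3(BJ)/def2-SVP in the gas phase that comes to 58.5 kcal/mol.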